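`CC(=O)[CH:6]=[N+:9]=[N-:2].C1COC([C:1]#[CH:8])O1`

Exam question: how high is the barrier of this step at each level of theory available, and how far does the number shift from one level to another?

The diazo carbon C6 carries a hydrogen and an acetyl group, and it is bonded to the central nitrogen N9, which is bonded to the terminal nitrogen N2. On the alkyne, C8 carries a hydrogen, while C1 carries a ring carbon flanked by two oxygen atoms. The step as drawn is `CC(=O)[CH:6]=[N+:9]=[N-:2].C1COC([C:1]#[CH:8])O1>>CC(=O)[C@@H:6]1[N:9]=[N:2][C:1](C2OCCO2)=[CH:8]1`. The step drawn here, read from left to right, is a 1,3-dipolar cycloaddition of a diazo compound to an alkyne. Two bonds form, C6-C8 and N2-C1, while C6-N9 drops to a single bond and C1-C8 drops from a triple to a double bond. The product holds a ring of five atoms: C6, N9, N2, C1 and C8.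

The saddle point and the minima on both sides were optimised at B3LYP-D3(BJ)/def2-SVP, and every other level here is a single point on those structures. Two questions are open. How high is the barrier at the level of the optimisation, and what does each other level give for the barrier and the reaction energy? Unless something else is named, barriers are counted from the complex of the two partners and given in electronic energy, in the gas phase, at B3LYP-D3(BJ)/def2-SVP.

The calculation finds a 20.3 kcal/mol barrier at B3LYP-D3(BJ)/def2-SVP in the gas phase, in electronic energy, above the complex of the two partners. The path ends with a -41.5 kcal/mol reaction energy at B3LYP-D3(BJ)/def2-SVP in the gas phase, in electronic energy, between the minima at the two ends of the path.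

What does B3LYP/def2-SVP give? Its single point yields a 22.0 kcal/mol barrier at B3LYP/def2-SVP//B3LYP-D3(BJ)/def2-SVP in the gas phase, in electronic energy, above the complex of the two partners. For the whole step it yields a -40.6 kcal/mol reaction energy at B3LYP/def2-SVP//B3LYP-D3(BJ)/def2-SVP in the gas phase, in electronic energy, between the minima at the two ends of the path. In electronic energy in the gas phase, the change from B3LYP-D3(BJ)/def2-SVP to B3LYP/def2-SVP//B3LYP-D3(BJ)/def2-SVP raises the barrier, counted from the complex of the two partners, by 1.7 kcal/mol.

Now the basis set changes, with B3LYP-D3(BJ)/def2-TZVP. This single point has a 21.1 kcal/mol barrier at B3LYP-D3(BJ)/def2-TZVP//B3LYP-D3(BJ)/def2-SVP in the gas phase, in electronic energy, above the complex of the two partners, and the step comes out with a -37.8 kcal/mol reaction energy at B3LYP-D3(BJ)/def2-TZVP//B3LYP-D3(BJ)/def2-SVP in the gas phase, in electronic energy, between the minima at the two ends of the path. In electronic energy in the gas phase, the change from B3LYP-D3(BJ)/def2-SVP to B3LYP-D3(BJ)/def2-TZVP//B3LYP-D3(BJ)/def2-SVP moves the barrier, counted from the complex of the two partners, by 0.8 kcal/mol: the two values count as about the same.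

What about ωB97X-D/def2-SVP and ωB97X-D/def2-TZVP? The former yields a 22.6 kcal/mol barrier at ωB97X-D/def2-SVP//B3LYP-D3(BJ)/def2-SVP in the gas phase, in electronic energy, above the complex of the two partners, and for the step a -48.6 kcal/mol reaction energy at ωB97X-D/def2-SVP//B3LYP-D3(BJ)/def2-SVP in the gas phase, in electronic energy, between the minima at the two ends of the path. In electronic energy in the gas phase, the change from B3LYP-D3(BJ)/def2-SVP to ωB97X-D/def2-SVP//B3LYP-D3(BJ)/def2-SVP raises the barrier, counted from the complex of the two partners, by 2.3 kcal/mol. The latter yields a 23.8 kcal/mol barrier at ωB97X-D/def2-TZVP//B3LYP-D3(BJ)/def2-SVP in the gas phase, in electronic energy, above the complex of the two partners, and for the step a -45.0 kcal/mol reaction energy at ωB97X-D/def2-TZVP//B3LYP-D3(BJ)/def2-SVP in the gas phase, in electronic energy, between the minima at the two ends of the path. In electronic energy in the gas phase, the change from B3LYP-D3(BJ)/def2-SVP to ωB97X-D/def2-TZVP//B3LYP-D3(BJ)/def2-SVP raises the barrier, counted from the complex of the two partners, by 3.5 kcal/mol.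

One level remains, ωB97M-V/def2-TZVP. Its single point has a 21.8 kcal/mol barrier at ωB97M-V/def2-TZVP//B3LYP-D3(BJ)/def2-SVP in the gas phase, in electronic energy, above the complex of the two partners, and the step comes out with a -46.2 kcal/mol reaction energy at ωB97M-V/def2-TZVP//B3LYP-D3(BJ)/def2-SVP in the gas phase, in electronic energy, between the minima at the two ends of the path. In electronic energy in the gas phase, the change from B3LYP-D3(BJ)/def2-SVP to ωB97M-V/def2-TZVP//B3LYP-D3(BJ)/def2-SVP raises the barrier, counted from the complex of the two partners, by 1.5 kcal/mol.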